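The azide `C=CC[N:5]=[N+:7]=[N-:2]` bears an allyl group on N5. The alkyne `[CH:1]#[C:4]CF` bears a fluoromethyl group on C4, and C1 is its terminal carbon with one hydrogen. Drawn with labels, the step is `C=CC[N:5]=[N+:7]=[N-:2].FC[C:4]#[CH:1]>>C=CC[n:5]1[n:7][n:2][cH:1][c:4]1CF`. The step drawn here, read from left to right, is a 1,3-dipolar cycloaddition of an azide to an alkyne. N5-C4 and N2-C1 are the two new bonds, and the product `C=CC[n:5]1[n:7][n:2][cH:1][c:4]1CF` holds a ring of five atoms: N5, N7, N2, C1 and C4.

The forecaster reasoned that the allyl group would neither conjugate strongly with the azide nor activate it. The forecaster judged the alkyne essentially unactivated despite its fluoromethyl group. The azide would have to bend out of linearity on the way to the saddle point, and the pairing of C4 with N5 should push the barrier up. The forecaster reasoned that the new ring would more than repay the lost alkyne pi bond, and that the step would be strongly exothermic.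

The question now is how high the saddle point lies. The level is ωB97M-V/def2-TZVP//B3LYP-D3(BJ)/def2-SVP in the gas phase, the energies are given in electronic energy and a barrier is counted from the separated molecules, unless something else is named. The calculation finds a 17.2 kcal/mol barrier at ωB97M-V/def2-TZVP//B3LYP-D3(BJ)/def2-SVP in the gas phase, in electronic energy, above the separated molecules. The blind forecast of 25.0 kcal/mol for the barrier in electronic energy above the separated molecules at ωB97M-V/def2-TZVP//B3LYP-D3(BJ)/def2-SVP in the gas phase turned out 7.8 kcal/mol too high.

With zero-point energy, the climb comes to an 18.1 kcal/mol barrier at ωB97M-V/def2-TZVP//B3LYP-D3(BJ)/def2-SVP in the gas phase, in electronic energy with zero-point energy, above the separated molecules. Enthalpy yields a 17.5 kcal/mol barrier at ωB97M-V/def2-TZVP//B3LYP-D3(BJ)/def2-SVP in the gas phase, in enthalpy, above the separated molecules. The next quantity is the one that enters the rate constant: the gap between the saddle point and the reactants in their standard state. Free energy brings a 30.8 kcal/mol barrier at ωB97M-V/def2-TZVP//B3LYP-D3(BJ)/def2-SVP in the gas phase, in free energy (harmonic, 1 atm), above the separated molecules. The treatment of low modes leads to a 31.0 kcal/mol barrier at ωB97M-V/def2-TZVP//B3LYP-D3(BJ)/def2-SVP in the gas phase, in free energy (low modes after Grimme, 1 atm), above the separated molecules. A change of standard state leads to a 28.9 kcal/mol barrier at ωB97M-V/def2-TZVP//B3LYP-D3(BJ)/def2-SVP in the gas phase, in free energy (harmonic, 1 M), above the separated molecules. Both treatments at once lead to a 29.1 kcal/mol barrier at ωB97M-V/def2-TZVP//B3LYP-D3(BJ)/def2-SVP in the gas phase, in free energy (low modes after Grimme, 1 M), above the separated molecules.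

The same geometries can then pass through other levels: one set of structures, the saddle point and the minima on both sides as optimised at B3LYP-D3(BJ)/def2-SVP, gives a barrier in electronic energy above the separated molecules in the gas phase of 11.1 kcal/mol at B3LYP-D3(BJ)/def2-SVP, 10.7 kcal/mol at PBE0-D3(BJ)/def2-SVP, 14.8 kcal/mol at ωB97X-D/def2-SVP, 19.1 kcal/mol at ωB97X-D/def2-TZVP and 17.2 kcal/mol at ωB97M-V/def2-TZVP. Taken against the geometry's own level, in electronic energy in the gas phase, the change from B3LYP-D3(BJ)/def2-SVP to PBE0-D3(BJ)/def2-SVP//B3LYP-D3(BJ)/def2-SVP moves the barrier, counted from the separated molecules, by 0.4 kcal/mol: the two values count as about the same. Next in line, in electronic energy in the gas phase, the change from B3LYP-D3(BJ)/def2-SVP to ωB97X-D/def2-SVP//B3LYP-D3(BJ)/def2-SVP raises the barrier, counted from the separated molecules, by 3.7 kcal/mol. Last among these, in electronic energy in the gas phase, the change from B3LYP-D3(BJ)/def2-SVP to ωB97X-D/def2-TZVP//B3LYP-D3(BJ)/def2-SVP raises the barrier, counted from the separated molecules, by 8.0 kcal/mol.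

Continuum solvent enters at the end: the barrier, counted from the separated molecules, rises by 1.7 kcal/mol on the way from the gas phase into a conductor-like polarizable continuum model of acetonitrile, at B3LYP-D3(BJ)/def2-SVP, in electronic energy. Alongside it, the barrier, counted from the separated molecules, moves by 0.4 kcal/mol on the way from the gas phase into the SMD (solvation model based on density) continuum model of acetonitrile, at B3LYP-D3(BJ)/def2-SVP, in electronic energy: the two values count as about the same. Turning to the other solvent, the barrier, counted from the separated molecules, rises by 1.1 kcal/mol on the way from the gas phase into a conductor-like polarizable continuum model of toluene, at B3LYP-D3(BJ)/def2-SVP, in electronic energy. With its second model, the barrier, counted from the separated molecules, moves by 0.3 kcal/mol on the way from the gas phase into the SMD (solvation model based on density) continuum model of toluene, at B3LYP-D3(BJ)/def2-SVP, in electronic energy: the two values count as about the same.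

The path ends at a -70.8 kcal/mol reaction energy at ωB97M-V/def2-TZVP//B3LYP-D3(BJ)/def2-SVP in the gas phase, in electronic energy, between the minima at the two ends of the path. The geometry's level yields a -69.9 kcal/mol reaction energy at B3LYP-D3(BJ)/def2-SVP in the gas phase, in electronic energy, between the minima at the two ends of the path. The overall change comes to a -77.3 kcal/mol reaction energy at ωB97M-V/def2-TZVP//B3LYP-D3(BJ)/def2-SVP in the gas phase, in electronic energy, between the separate, relaxed molecules of the two sides. The blind forecast of -56.0 kcal/mol for the reaction energy in electronic energy between the separate, relaxed molecules of the two sides at ωB97M-V/def2-TZVP//B3LYP-D3(BJ)/def2-SVP in the gas phase turned out 21.3 kcal/mol too high.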